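`CO[c:7]1[cH:1][cH:9]o[cH:6]1.COC(=O)[CH:3]=[O:2]>>COC(=O)[C@H:3]1[C@@H:6]2O[C@@H:9]([CH:1]=[C:7]2OC)[O:2]1`

`CO[c:7]1[cH:1][cH:9]o[cH:6]1.C[CH:3]=[O:2]>>CO[C:7]1=[CH:1][C@H:9]2O[C@@H:6]1[C@@H:3](C)[O:2]2`

The two reactions drawn here belong to one class: read from left to right, each is a hetero-Diels-Alder reaction of a diene with a heterodienophile.

The single change between the two structures is the group on C3: the methoxycarbonyl member carries a methoxycarbonyl group there, the methyl member a methyl group. Both reactions start from one diene, a furan with a methoxy group on C7. Its five-membered ring runs C7, C1, C9, the ring oxygen, C6, and its two carbon-carbon double bonds are C6-C7 and C1-C9. The partner in each case is an aldehyde, with C3 as the carbonyl carbon and O2 as the carbonyl oxygen: methyl glyoxylate in the methoxycarbonyl member, acetaldehyde in the methyl member. In both reactions two bonds form, C6-C3 and C9-O2, and none breaks. C3-O2, C6-C7 and C1-C9 each drop to a single bond, and C7-C1 rises to a double bond. The changed group is attached directly to an atom that gains a bond. Each product is a bridged bicycle with a new ring of six atoms: C6, C7, C1, C9, O2 and C3. The furan oxygen stays as a one-atom bridge between C6 and C9, and the methoxy group stays on C7.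

At 1.0 kcal/mol or less a gap counts as too close to call; for either member a barrier is the height above the separated molecules; electronic energy and the gas phase apply to every barrier here; the geometries come from B3LYP-D3(BJ)/def2-SVP for both levels.

At M06-2X/def2-TZVP the calculation gives 10.5 kcal/mol for the methoxycarbonyl member and 21.7 kcal/mol for the methyl member; between the two lies a gap of 11.2 kcal/mol, the methoxycarbonyl member being the lower.

At ωB97M-V/def2-TZVP the barrier is 9.6 kcal/mol for the methoxycarbonyl member and 20.8 kcal/mol for the methyl member, a gap of 11.2 kcal/mol with the methoxycarbonyl member as the lower.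

The change from M06-2X/def2-TZVP to ωB97M-V/def2-TZVP moves the methoxycarbonyl member's barrier by -0.9 kcal/mol and the methyl member's by -0.9 kcal/mol: taken as the methyl member's barrier less the methoxycarbonyl member's, the gap is +11.2 kcal/mol before the change and after, the same to the tenth.

With 527 pairs of 530 reactions of this class counted, 0.5 kcal/mol is the median size of a barrier's move and 0.2 kcal/mol that of a gap's; eight of ten gaps move by 0.4 kcal/mol or less; the order that is called at M06-2X/def2-TZVP, in 379 pairs, stands at ωB97M-V/def2-TZVP in 361, is turned round in none and is too close to call in 18; this pair is among those counted.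

Where a further pair of the class comes in, the gap at M06-2X/def2-TZVP stands for the gap at ωB97M-V/def2-TZVP, give or take 0.4 kcal/mol in eight cases of ten; the barriers themselves move at least twice as far: 0.5 kcal/mol in the median against 0.2 kcal/mol; how true either level is lies outside these numbers.

For this pair the gap's move is 0.0 kcal/mol: within the 0.4 kcal/mol that covers eight cases of ten; and the order stands: the lower barrier is the methoxycarbonyl member's at M06-2X/def2-TZVP and at ωB97M-V/def2-TZVP.

How often such an estimate holds was counted on some computed cases of the class; for further cases it may hold less often.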